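`FC(F)(F)[C:9]([CH:3]=[CH2:8])=[CH2:2].O=C1OC[CH:1]=[CH:6]1`

Student: If a paper quotes one barrier for this cycloaddition, how far does that number depend on the level at which it was obtained?

Tutor: Begin with the bonds. Two new carbon-carbon bonds have to be made: C8-C1 forms, and C2-C6 forms. Three double bonds pay for them. C8-C3 drops to a single bond, C9-C2 drops to a single bond, and C1-C6 drops to a single bond. Between them, C3-C9 rises to a double bond. No bond breaks outright.

Now place these atoms in the molecules. The diene is `FC(F)(F)[C:9]([CH:3]=[CH2:8])=[CH2:2]`; its carbon chain runs C8, C3, C9, C2, and the trifluoromethyl group stands on C9. Its partner is `O=C1OC[CH:1]=[CH:6]1`, a ring of five atoms with a lactone group, in which C6 is joined to the carbonyl carbon and C1 to the methylene group next to the ring oxygen. The product is `O=C1OC[C@@H:1]2[CH2:8][CH:3]=[C:9](C(F)(F)F)[CH2:2][C@H:6]12`, where the new cyclohexene shares the C1-C6 bond with the lactone ring. At the saddle point the reacting atoms form a ring of six atoms, and the approach is endo.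

The saddle point and the minima on both sides were optimised at B3LYP-D3(BJ)/def2-SVP in the gas phase. Every other level is a single point on those geometries. What does each change of level do to the barrier? And how high is the barrier at each of them?

A convention is needed before any energy: barriers are counted from the separated molecules; unless something else is named they are given in electronic energy, in the gas phase, at B3LYP-D3(BJ)/def2-SVP.

Take the shifts before the barriers, and start by keeping the name of the method while exchanging the basis set. There, in electronic energy in the gas phase, the change from B3LYP-D3(BJ)/def2-SVP to B3LYP-D3(BJ)/def2-TZVP//B3LYP-D3(BJ)/def2-SVP raises the barrier, counted from the separated molecules, by 4.7 kcal/mol. Next comes the level with the other method and the same triple-zeta basis set: in electronic energy in the gas phase, the change from B3LYP-D3(BJ)/def2-SVP to ωB97M-V/def2-TZVP//B3LYP-D3(BJ)/def2-SVP raises the barrier, counted from the separated molecules, by 7.2 kcal/mol. The remaining level differs in both parts of its name, and in electronic energy in the gas phase, the change from B3LYP-D3(BJ)/def2-SVP to ωB97X-D/6-311+G(d,p)//B3LYP-D3(BJ)/def2-SVP raises the barrier, counted from the separated molecules, by 6.5 kcal/mol.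

With the shifts in hand, here are the barriers in the same order of levels: on the geometries optimised at B3LYP-D3(BJ)/def2-SVP, the saddle point's and those of the minima on both sides, the barrier in electronic energy above the separated molecules in the gas phase comes to 12.4 kcal/mol at B3LYP-D3(BJ)/def2-SVP, 17.1 kcal/mol at B3LYP-D3(BJ)/def2-TZVP, 19.6 kcal/mol at ωB97M-V/def2-TZVP and 19.0 kcal/mol at ωB97X-D/6-311+G(d,p).

You may also ask what the whole step releases once both bonds are closed. At the level of the geometries, the computed result is a reaction energy in electronic energy between the separate, relaxed molecules of the two sides at B3LYP-D3(BJ)/def2-SVP in the gas phase that comes to -47.1 kcal/mol. With the basis set exchanged, the calculation yields a reaction energy in electronic energy between the separate, relaxed molecules of the two sides at B3LYP-D3(BJ)/def2-TZVP//B3LYP-D3(BJ)/def2-SVP in the gas phase that comes to -38.4 kcal/mol. The third level has a reaction energy in electronic energy between the separate, relaxed molecules of the two sides at ωB97M-V/def2-TZVP//B3LYP-D3(BJ)/def2-SVP in the gas phase that comes to -46.5 kcal/mol. For the fourth level we find a reaction energy in electronic energy between the separate, relaxed molecules of the two sides at ωB97X-D/6-311+G(d,p)//B3LYP-D3(BJ)/def2-SVP in the gas phase that comes to -48.6 kcal/mol.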